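As drawn in `CC(C)(C)[C@H:4]([CH:1]=[CH2:5])[N+:6](C)(C)[O-:7]>>CC(C)(C)/[CH:4]=[CH:1]\[CH2:5][O:7][N:6](C)C`, a tert-butyl group sits on C4, the stereocentre of the reactant, and C4 is also bonded to one hydrogen, to the vinyl carbon C1 and to the nitrogen N6. The step drawn here, read from left to right, is a [2,3]-Meisenheimer rearrangement of an allylic amine oxide. N6 carries a formal positive charge and holds two methyl groups besides C4 and O7. O7 is bonded to N6 alone and carries the formal negative charge. C1 bears one hydrogen and is double-bonded to C5, the terminal methylene of the vinyl group. In the step, C5-O7 forms and C4-N6 breaks. C5-C1 drops to a single bond, and C1-C4 rises to a double bond. The product carries no formal charges: O7 now links C5 to N6, and N6 is a neutral nitrogen with its two methyl groups and O7. C4 is now an alkene carbon bearing the tert-butyl group, and the new double bond is drawn cis, with the tert-butyl group and the C5 methylene on the same side.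

In the steps of this class one molecule passes through the saddle point; either barrier is a height above the reactant at its lowest located minimum; energies, harmonic frequencies and geometries are from B3LYP-D3(BJ)/def2-SVP, gas phase. Vibrations keep half a quantum each even at absolute zero: the zero-point energy; its change on the way to the saddle point goes into the barrier. With zero-point energy the barrier of this step reads 14.7 kcal/mol, in electronic energy 16.2 kcal/mol: they differ by the correction, -1.5 kcal/mol. A median correction of -1.5 kcal/mol comes from 91 counted steps of the class; the range -1.9 kcal/mol to -0.9 kcal/mol covers four of five; the step told here lies inside that range. An estimate for a further step of the class: its electronic barrier with 1.5 kcal/mol taken off, give or take 0.6 kcal/mol; at least four counted steps in five bear that out. Applied here the rule yields 14.7 kcal/mol, the calculation 14.7 kcal/mol; that leaves 0.0 kcal/mol, which is inside the margin. With the geometries unchanged, a better level, ωB97M-V/def2-TZVP, gives this step an electronic barrier of 26.8 kcal/mol.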